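Read from `C[C:8]#[N+:3][N-:2]/[CH:5]=[C:9](/F)[CH3:10]>>C/[CH:8]=[N:3]/[N:2]=[CH:5]\[C:9](F)=[CH2:10]`, the bond to be made is H10-C8 and the bond to be broken is H10-C10. The step drawn here, read from left to right, is a [1,6] shift of hydrogen from a methyl group, cis to the dipole on the far carbon of the vinyl group, to the nitrile carbon of an N-vinyl nitrile imine, giving an azine. This shift is one of two rival steps of this nitrile imine, and this calculation does not show it to beat the other, ring closure to a 4H-pyrazole. The reactant is a nitrile imine: C8 carries a methyl group and is triply bonded to N3, which bears the formal positive charge, and N2, with the formal negative charge, is joined to C5. C5 carries one hydrogen and is doubly bonded to C9, which bears fluorine and the methyl group built on C10, the group that holds H10. The product is an azine with no formal charges. There C8 bears the former H10 and its methyl group, and N3-C8 is drawn as a double bond. C5-N2 rises to a double bond. C9-C5 drops to a single bond. C10-C9 rises to a double bond, and C10 stands as a methylene end with two hydrogens. The geometries come from B3LYP-D3(BJ)/def2-SVP and stay the same at both levels; reaction energies are differences between the reactant and the product, each at its lowest located minimum; electronic energies in the gas phase are used throughout. This step's reaction energy reads -18.4 kcal/mol at B3LYP-D3(BJ)/def2-SVP and -19.9 kcal/mol at B3LYP-D3(BJ)/def2-TZVP: a shift of -1.5 kcal/mol. In this class, with 99 steps counted, the median shift is -1.4 kcal/mol, with eight of ten between -1.9 kcal/mol and -0.7 kcal/mol; among those counted, this step lies inside that span. Given a further step of the class, take 1.4 kcal/mol off the value at B3LYP-D3(BJ)/def2-SVP, and the result estimates that step's reaction energy at B3LYP-D3(BJ)/def2-TZVP; 0.7 kcal/mol is the margin, that span's farthest reach from its median; such a margin covers the move from one level to the other and says nothing of the error left at the second. For this step the rule yields -18.4 kcal/mol less 1.4 kcal/mol, that is -19.8 kcal/mol; the calculation at B3LYP-D3(BJ)/def2-TZVP has -19.9 kcal/mol; the difference, 0.1 kcal/mol, is inside the margin; without the median shift the two values lie 1.5 kcal/mol apart.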